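`C[Si](C)(C)O[C:3]1=[CH:6][C@@H:5](C)[S:8](=O)(=O)[CH2:1]1>>C[Si](C)(C)O[C:3](/[CH:6]=[CH:5]/C)=[CH2:1].O=[S:8]=O`

`CC(C)C[C:3]1=[CH:6][C@@H:5](C)[S:8](=O)(=O)[CH2:1]1>>CC(C)C[C:3](/[CH:6]=[CH:5]/C)=[CH2:1].O=[S:8]=O`

The pair shown is made of two reactions of a single class: each time, from left to right as drawn, a cheletropic loss of sulfur dioxide from a 3-sulfolene to a diene.

The single change between the two structures is the group on C3: a trimethylsiloxy group in the trimethylsiloxy member, an isobutyl group in the isobutyl member. On the left-hand side of each reaction stands one molecule, a five-membered ring of C1, C3, C6, C5 and S8, with two oxygen atoms on S8, a methyl group on C5 and a double bond between C3 and C6. On the right-hand side stand two molecules: an open-chain diene, and sulfur dioxide, which holds S8 and its two oxygen atoms. In both members C5-S8 breaks and C1-S8 breaks, opening the ring at S8. C3-C1 rises to a double bond, C5-C6 rises to a double bond, and C6-C3 drops to a single bond. No atom pair is bonded on the right-hand side that is unbonded on the left.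

The varied group stands on one of the atoms whose bonds change. On the left-hand side C3 is a ring carbon, bonded to C1 and C6 and two bonds from S8. On the right-hand side C3 is an inner carbon of the diene, between C6 and the methylene end C1. The trimethylsiloxy group is attached to C3 through its oxygen atom, the isobutyl group through its methylene carbon.

Reaction energies are ranked with their signs, the more negative being the lower, and not ranked at 1.0 kcal/mol or less apart; the four reaction energies are electronic energies, computed for the gas phase; the four numbers rest on the structures optimised at B3LYP-D3(BJ)/def2-SVP; right-hand side less left-hand side, taken between the separate, relaxed molecules of the two sides: that is either member's reaction energy.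

The trimethylsiloxy member has a reaction energy of 0.1 kcal/mol at B3LYP/def2-SVP, the isobutyl member one of 2.9 kcal/mol; the two differ by 2.8 kcal/mol, with the trimethylsiloxy member the lower.

The reaction energies at B3LYP-D3(BJ)/def2-SVP are 8.6 kcal/mol (the trimethylsiloxy member) and 11.2 kcal/mol (the isobutyl member); the two differ by 2.6 kcal/mol, with the trimethylsiloxy member the lower.

Run the isobutyl member's reaction forwards and the trimethylsiloxy member's backwards, on paper: the energy of that exchange is the isobutyl member's reaction energy less the trimethylsiloxy member's.

The trimethylsiloxy member's reaction energy shifts by +8.5 kcal/mol between B3LYP/def2-SVP and B3LYP-D3(BJ)/def2-SVP; the isobutyl member's shifts by +8.3 kcal/mol; with its sign, the difference is +2.8 kcal/mol before and +2.6 kcal/mol after the change, 0.2 kcal/mol apart.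

For this class the count runs over 438 pairs, which draw on 294 reactions: 0.4 kcal/mol is the median size of a difference's change, 7.8 kcal/mol that of a reaction energy's shift; in eight pairs out of ten the change is 1.1 kcal/mol or less; a lower member is named at B3LYP/def2-SVP in 334 pairs; at B3LYP-D3(BJ)/def2-SVP that member stays lower in 312, gives way in none, and the call is too close in 22; this pair is one of the pairs counted for the class.

If a pair is a new one of this class, the difference at B3LYP/def2-SVP is kept as the estimate at B3LYP-D3(BJ)/def2-SVP, with 1.1 kcal/mol either way covering eight cases out of ten; the ranking is kept in 312 of 334 ranked pairs; single reaction energies are shifted at least twice as much, 7.8 kcal/mol against 0.4 kcal/mol in the median; the accuracy of either level is not what these counts test.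

This pair: a change of 0.2 kcal/mol in the difference, within the 1.1 kcal/mol that covers eight pairs in ten; at B3LYP/def2-SVP as at B3LYP-D3(BJ)/def2-SVP, the lower reaction energy belongs to the trimethylsiloxy member.

How often such an estimate holds was counted on some computed cases of the class; for further cases it may hold less often.

B3LYP-D3(BJ)/def2-SVP puts the reaction energies too low: on the same geometries ωB97M-V/def2-TZVP gives +16.6 kcal/mol for the trimethylsiloxy member and +19.1 kcal/mol for the isobutyl member.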